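The question: how high is the barrier of this step, from where is it counted, and at which level?

As drawn, `N#Cc1cnc[c:5]([N:7]=[N+:1]=[N-:6])[n:9]1>>N#Cc1cnc[c:5]2[n:7][n:1][n:6][n:9]12` puts the azide group on C5, with the ring nitrogen N9 next to it and the cyano group on the ring carbon at the other side of N9. N7 is bonded to C5, N1 is the central azide nitrogen and N6 is the terminal one. As drawn, from left to right, this step is an azide-tetrazole ring closure. The bond N9-N6 forms, and no bond is drawn as broken. The product carries a five-membered ring fused to the six-membered ring, which holds two nitrogens.

The forecaster pictured the azide bending from its linear arrangement until N6 could overlap with the lone pair on N9. It reasoned that the two ring nitrogens and the cyano group would leave N9 a weak donor. The forecaster concluded that this weak donor would add to the cost of forming the new nitrogen-nitrogen bond. The forecaster expected the same weak donor to disfavour the closed form. It argued that the new ring would bring stabilisation while the azide would give up its own. The forecaster judged that the two forms would lie close in energy, with the balance leaning slightly to the azide side.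

Now the numbers. Unless something else is named, barriers are counted from the reactant at its lowest located minimum and given in electronic energy, in the gas phase, at ωB97M-V/def2-TZVP//B3LYP-D3(BJ)/def2-SVP. For the closure of N9-N6, the calculation gives a barrier that comes to 22.8 kcal/mol in electronic energy above the reactant at its lowest located minimum at ωB97M-V/def2-TZVP//B3LYP-D3(BJ)/def2-SVP in the gas phase. On that height, the blind forecast of 24.0 kcal/mol for the barrier in electronic energy above the reactant at its lowest located minimum at ωB97M-V/def2-TZVP//B3LYP-D3(BJ)/def2-SVP in the gas phase lies 1.2 kcal/mol over the calculated value and counts as a hit.

The count can also start from the end of the path itself, which gives a barrier that comes to 22.8 kcal/mol in electronic energy above the minimum at the reactant end of the path at ωB97M-V/def2-TZVP//B3LYP-D3(BJ)/def2-SVP in the gas phase.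

The next question is the level, with the geometries kept. Level after level on the same structures (the saddle point and the minima on both sides, from B3LYP-D3(BJ)/def2-SVP), the barrier in electronic energy above the reactant at its lowest located minimum in the gas phase reads 23.8 kcal/mol at B3LYP-D3(BJ)/def2-SVP, 23.9 kcal/mol at M06-2X/6-31G(d), 23.9 kcal/mol at PBE0-D3(BJ)/def2-SVP, 23.9 kcal/mol at ωB97X-D/6-311+G(d,p) and 22.8 kcal/mol at ωB97M-V/def2-TZVP. Set against the geometry's own level, from B3LYP-D3(BJ)/def2-SVP to M06-2X/6-31G(d)//B3LYP-D3(BJ)/def2-SVP the barrier, counted from the reactant at its lowest located minimum, moves by 0.1 kcal/mol: the two values count as about the same; both barriers are in electronic energy in the gas phase. In the same way, from B3LYP-D3(BJ)/def2-SVP to PBE0-D3(BJ)/def2-SVP//B3LYP-D3(BJ)/def2-SVP the barrier, counted from the reactant at its lowest located minimum, moves by 0.1 kcal/mol: the two values count as about the same; both barriers are in electronic energy in the gas phase. And from B3LYP-D3(BJ)/def2-SVP to ωB97X-D/6-311+G(d,p)//B3LYP-D3(BJ)/def2-SVP the barrier, counted from the reactant at its lowest located minimum, moves by 0.1 kcal/mol: the two values count as about the same; both barriers are in electronic energy in the gas phase.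

Where the step leads is the last question. The path ends with a 1.5 kcal/mol reaction energy in electronic energy between the minima at the two ends of the path at ωB97M-V/def2-TZVP//B3LYP-D3(BJ)/def2-SVP in the gas phase. The second count has a 1.5 kcal/mol reaction energy in electronic energy between the reactant and the product, each at its lowest located minimum at ωB97M-V/def2-TZVP//B3LYP-D3(BJ)/def2-SVP in the gas phase. The calculation also has a 6.6 kcal/mol reaction energy in electronic energy between the minima at the two ends of the path at B3LYP-D3(BJ)/def2-SVP in the gas phase. The blind forecast of 2.0 kcal/mol for the reaction energy in electronic energy between the reactant and the product, each at its lowest located minimum at ωB97M-V/def2-TZVP//B3LYP-D3(BJ)/def2-SVP in the gas phase lies 0.5 kcal/mol over the calculated value and counts as a hit.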